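The forecaster had the structures in front of it, along with the bonds that change. It had no number from the calculation. I start where it started, with the drawing: `COC(=O)[N-:8][N+:7](C)=[CH2:2].C/[CH:4]=[CH:9]/C=O>>COC(=O)[N:8]1[N:7](C)[CH2:2][C@H:9](C=O)[C@H:4]1C`.

The step drawn here, read from left to right, is a 1,3-dipolar cycloaddition of an azomethine imine to an alkene.

Partner A is `[CH2:2]=[N+:7](C)[N-:8]C(=O)OC`, which bears C2, N7 and N8, and partner B is `C/[CH:4]=[CH:9]/C=O`, which bears C4 and C9.

I read partner A atom by atom. N8 carries the methoxycarbonyl group and the formal minus charge. N7 carries a methyl group and the formal plus charge. C2 is a methylene end, double-bonded to N7. Now partner B. C4 carries a methyl group, C9 carries the formyl group, and C9 and C4 share the double bond. Two bonds form: C2-C9 and N8-C4. C2-N7 drops to a single bond, and C9-C4 drops to a single bond too. The drawn product holds a five-membered ring. The transition state in question is exo, with the formyl group s-trans to the C9-C4 double bond.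

Next I retell the forecast. The forecaster reasoned that N8 would carry the largest coefficient of the filled frontier orbital. It expected C4 to be the most electron-poor site, since the aldehyde should pull density from it. N8-C4 should then be the shorter forming bond, even with the methyl group on C4 stretching it somewhat. The forecaster expected C2-C9 to stay noticeably longer, with a softer methylene carbon at one end. The forecaster reasoned that two new sigma bonds would give a large driving force. The forecaster judged from that driving force what the barrier should be. It expected the saddle point to lie early, with both forming bonds still long.

Now I turn to the calculation. I begin with the saddle point itself, which has a single imaginary frequency of 301i cm-1. The path has a single stage.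

I take the carbon-carbon contact next. The optimised structure has C2-C9 at 2.35 Å at the transition state. The forecast of 2.40 Å for C2-C9 turned out 0.05 Å too long, which counts as a hit.

Then the contact at nitrogen. Here I find N8-C4 at 2.14 Å, and for this distance the forecast of 2.15 Å for N8-C4 turned out 0.01 Å too long, which counts as a hit.

I want the finished ring for scale. The computed structure there has C2-C9 at 1.55 Å at the product end of the path and N8-C4 at 1.48 Å.

Distances alone leave me short of a position on the path, so I need bond orders. Bond orders are Wiberg bond orders in the IAO basis and charges are IAO charges, at B3LYP-D3(BJ)/def2-SVP. I go back to the saddle point and read C2-C9 with a bond order of 0.28 at the transition state and N8-C4 with a bond order of 0.35. For the two drawn double bonds I read C2-N7 with a bond order of 1.46 and C9-C4 with a bond order of 1.44. C2-C9 has made 29% of its change in bond order, and N8-C4 has made 36% of its change in bond order. Along the path N8-C4 and C2-C9 change together. The two forming bonds have made 32% of their change in bond order on average at the transition state. The calculation adds a synchronicity of 0.89 at the transition state. As for the place of the saddle point on the path, the blind forecast that the transition state would be early holds: the saddle point is early.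

What about charge between the partners? Partner A has given up 0.09 e of charge at the transition state, and partner B has taken up 0.09 e of charge at the transition state.

Energies are the last question. The level is ωB97M-V/def2-TZVP//B3LYP-D3(BJ)/def2-SVP in the gas phase, the energies are given in electronic energy and a barrier is counted from the separated molecules, unless something else is named.

I begin with the price of reshaping the two molecules. The electronic distortion energy of partner A at B3LYP-D3(BJ)/def2-SVP in the gas phase, 8.5 kcal/mol, and that of partner B, 8.7 kcal/mol, are about the same. Against that stands an electronic interaction energy of -19.7 kcal/mol between the two distorted partners at the transition state at B3LYP-D3(BJ)/def2-SVP in the gas phase.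

For the whole step, the calculation has a -48.5 kcal/mol reaction energy in electronic energy between the separate, relaxed molecules of the two sides at ωB97M-V/def2-TZVP//B3LYP-D3(BJ)/def2-SVP in the gas phase.

How high is the climb? With the saddle point and the minima on both sides kept as optimised at B3LYP-D3(BJ)/def2-SVP, the barrier in electronic energy above the separated molecules in the gas phase comes to 2.7 kcal/mol at B3LYP-D3(BJ)/def2-TZVP, 2.0 kcal/mol at ωB97X-D/6-311+G(d,p) and 2.9 kcal/mol at ωB97M-V/def2-TZVP. The blind forecast of 11.0 kcal/mol for the barrier in electronic energy above the separated molecules at ωB97M-V/def2-TZVP//B3LYP-D3(BJ)/def2-SVP in the gas phase turned out 8.1 kcal/mol too high.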